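The forecaster saw the structures, the bonds that change, the level, the medium and what was asked, and it saw no number of the calculation. We put the same drawing on the board and read it from left to right: `C[S:1][O:3][C:2](C)(C)[C:7]#[C:6]C(F)F>>C[S@@:1](=[O:3])[C:6](C(F)F)=[C:7]=[C:2](C)C`. As drawn, from left to right, this step is a [2,3]-sigmatropic rearrangement of a propargylic sulfenate to an allenyl sulfoxide. On the left a methyl group stands on S1, S1 is bonded to O3, and O3 is bonded to C2. C2 carries two methyl groups and the alkyne carbon C7. C7 is triple-bonded to C6, and C6 bears the difluoromethyl group. On the right S1 still has its methyl group and now holds C6, with O3 double-bonded to it. C6, C7 and C2 make up the allene, and the two methyl groups stay on C2 at its far end. So the drawing asks for two things. C6-S1 forms and C2-O3 breaks. Around them C6-C7 drops to a double bond, C7-C2 rises to a double bond and O3-S1 rises to a double bond.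

Now we follow the forecaster's reasoning. The forecaster pictured one concerted shift around a closed ring of five atoms: S1, O3, C2, C7 and C6. It reasoned that electrons moving around that ring in one sense would need no charged intermediate. It guessed a value for the barrier from that. The forecaster expected the new bond to S1 to stay long at the transition state because sulfur bonds should form at large separation. It argued that a weak sulfur-oxygen single bond giving way to a strong sulfoxide linkage should make the step clearly downhill. The forecaster reasoned that a downhill shift should have its transition state on the reactant side. It expected an early transition state with only partial breaking of C2-O3. The forecaster guessed a length for C6-S1 and a length for C2-O3 to go with that.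

Now we turn to the calculation. Before any energy goes on the board we fix the convention: unless something else is named, an energy here is an electronic energy at ωB97M-V/def2-TZVP on geometries from B3LYP-D3(BJ)/def2-SVP in the gas phase and a barrier is counted from the reactant at its lowest located minimum. From one end of the step to the other the calculation has a reaction energy of -5.1 kcal/mol at ωB97M-V/def2-TZVP//B3LYP-D3(BJ)/def2-SVP in the gas phase, in electronic energy, between the reactant and the product, each at its lowest located minimum. And how high is the climb between those ends? One set of structures, the saddle point and the minima on both sides as optimised at B3LYP-D3(BJ)/def2-SVP, gives a barrier in electronic energy above the reactant at its lowest located minimum in the gas phase of 15.7 kcal/mol at B3LYP-D3(BJ)/def2-SVP, 16.6 kcal/mol at B3LYP/6-31G(d), 19.3 kcal/mol at M06-2X/6-311+G(d,p), 17.3 kcal/mol at M06-2X/def2-TZVP and 15.1 kcal/mol at ωB97M-V/def2-TZVP. The blind forecast of 18.0 kcal/mol for the barrier in electronic energy above the reactant at its lowest located minimum at ωB97M-V/def2-TZVP//B3LYP-D3(BJ)/def2-SVP in the gas phase was 2.9 kcal/mol too high.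

Now the saddle point itself, with the sulfur side on the board. The optimised structures have a C6-S1 distance of 1.87 Å at the product end of the path and a C6-S1 distance of 2.19 Å at the transition state. The forecast of 2.45 Å for C6-S1 was 0.26 Å too long. The oxygen side comes next. Here the computed path has a C2-O3 distance of 1.44 Å at the reactant end of the path and a C2-O3 distance of 1.75 Å at the transition state. The forecast of 1.95 Å for C2-O3 was 0.20 Å too long.

For the bonds themselves we fix a second convention: bond orders are Wiberg bond orders in the IAO basis and charges are IAO charges, at B3LYP-D3(BJ)/def2-SVP. How far has each bond come at the saddle point? The two drawn changes stand at C6-S1 with a bond order of 0.46 at the transition state and C2-O3 with a bond order of 0.56. Around the ring the same structure has C7-C2 with a bond order of 1.24, O3-S1 with a bond order of 1.06 and C6-C7 with a bond order of 2.25. Sulfur shows 0.33 e on S1 at the reactant end of the path and 0.71 e on S1 at the transition state. Oxygen shows -0.51 e on O3 at the reactant end of the path and -0.64 e on O3 at the transition state.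

Progress along the path comes next. C6-S1 has made 60% of its change in bond order, and C2-O3 has made 39% of its change in bond order. At the transition state, C2-O3 is less advanced than C6-S1. Along the path the bonds change in one stage. On average the two forming and breaking bonds stand at 49% of their change in bond order at the transition state. The same structure has a synchronicity of 0.79 at the transition state. The blind forecast that the transition state would be early does not hold: the transition state is central.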